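Which bonds have to be made and broken in `C[N@H+:6](CC#N)[BH3-:7].C1CC[C:1](=[O:4])C1>>C[N:6](CC#N)[BH2:7].C1CC[CH:1]([OH:4])C1`, and what is the barrier of this step?

As drawn, from left to right, this step is a transfer of two hydrogens from an amine borane to a carbonyl group.

Two bonds form, H6-O4 and H7-C1, and two break, H6-N6 and B7-H7. Take the amine borane on the left. Its nitrogen N6 has four neighbours: a methyl group, a methylene that carries a cyano group, the hydrogen H6 and the boron B7. As drawn, N6 has a formal positive charge and B7 a formal negative charge, and the molecule as a whole is neutral. B7 has three hydrogens, and H7 is one of these three. The partner is cyclopentanone, a ring of five carbons. The reacting carbon C1 belongs to that ring and has two ring methylene groups as neighbours, and its double bond goes to the oxygen O4, which has no other neighbour. H6 and H7 stand on neighbouring atoms, N6 and B7, and their new partners, O4 and C1, are neighbours too. On the right, C1-O4 drops to a single bond, and the ring is now that of cyclopentanol, with H7 new on C1 and H6 new on O4. The other product has two hydrogens on B7, three neighbours on N6 and no formal charge on either atom.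

Harmonic frequencies, geometries and energies all come from B3LYP-D3(BJ)/def2-SVP; ideal gases, 1 atm each, 298.15 K; both barriers are heights above the separated molecules; throughout this class two molecules meet at the saddle point. To reach a free energy of activation the electronic barrier is corrected for zero-point energy, for thermal enthalpy and, through minus the temperature times its change, for entropy. A correction of +9.4 kcal/mol leads from this step's barrier of 4.7 kcal/mol in electronic energy to 14.1 kcal/mol in free energy. The entropy term alone comes to +11.5 kcal/mol: at the saddle point two molecules move as one unit, and free motion has turned into vibration. Four in five of 63 counted steps of the class show a correction from +9.6 kcal/mol to +11.5 kcal/mol, median +10.5 kcal/mol; this step's correction lies under that range. The rule to carry over: electronic barrier plus 10.5 kcal/mol gives the barrier in free energy, within 1.0 kcal/mol for at least four in five counted steps. Checked on this step itself: 15.2 kcal/mol from the rule, 14.1 kcal/mol from the calculation, a distance of 1.1 kcal/mol, outside the margin.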